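Look at the two molecules with me, and start with what the drawing gives you. In the diene `F[C:5]([CH:1]=[CH2:2])=[CH2:4]` the fluorine sits on C5, an inner carbon of the chain. Next to C5 stands the methylene end C4. On the other side stands C1, which carries only a hydrogen, and C1 is joined to the methylene end C2. In its partner `N#C/[CH:9]=[CH:7]\C#N` the two alkene carbons are C7 and C9, and each of them carries one cyano group. What does that mean at the reacting ends? The partner offers a cyano-bearing carbon at both ends, while the diene offers two different ends: C4 has the fluorine-bearing carbon as neighbour, C2 has C1.

Here is the reaction as drawn: `F[C:5]([CH:1]=[CH2:2])=[CH2:4].N#C/[CH:9]=[CH:7]\C#N>>N#C[C@@H:9]1[CH2:2][CH:1]=[C:5](F)[CH2:4][C@@H:7]1C#N`.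

Which bonds change? Two new bonds form, C2-C9 and C4-C7, and a ring closes. Walk round it: C9, C2, C1, C5, C4, C7, six atoms. C1-C5 rises to a double bond, and that double bond keeps the fluorine on C5. C2-C1 drops to a single bond, C5-C4 drops to a single bond, and C9-C7 drops to a single bond. Both cyano groups stay where they were, on C7 and C9.

So where is the fork? The list of bonds is the same on both paths; they differ by name, exo and endo. Written out, the exo path ends in `N#C[C@@H:9]1[CH2:2][CH:1]=[C:5](F)[CH2:4][C@@H:7]1C#N` and the endo path in `N#C[C@@H:7]1[CH2:4][C:5](F)=[CH:1][CH2:2][C@@H:9]1C#N`. These two products are mirror images, and the hand drawn is arbitrary: each path gives both. Follow the exo path to its transition state: C2 meets C9, C4 meets C7, and the reacting atoms form a ring of six atoms. Follow the endo path: the same atoms meet, in a ring of six as well. Two things stay open. How high is the barrier on each path? And does anything at the transition state set the two apart?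

By bond order is meant the Wiberg bond order in the IAO basis, by charge the IAO charge, at B3LYP-D3(BJ)/def2-SVP. How far have the paths come when they reach the transition state? The transition state is early in both paths.

Now the energies. What follows is electronic energy at ωB97M-V/def2-TZVP on geometries from B3LYP-D3(BJ)/def2-SVP in the gas phase wherever nothing else is named, with each barrier counted from the separated molecules. What does each path come to? In the calculation, the barrier in electronic energy above the separated molecules at ωB97M-V/def2-TZVP//B3LYP-D3(BJ)/def2-SVP in the gas phase on the exo path, 18.9 kcal/mol, and that on the endo path, 19.5 kcal/mol, are about the same. How do you state the distance between them? The barrier in electronic energy above the separated molecules at ωB97M-V/def2-TZVP//B3LYP-D3(BJ)/def2-SVP in the gas phase of the endo path and that of the exo path lie 0.6 kcal/mol apart, which counts as about the same. And the verdict? The exo path and the endo path lie too close to name a winner.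

Turn to the transition states themselves. You have two new bonds to look at, C2-C9 and C4-C7, and four carbons at their ends, C2, C4, C9 and C7. What do they show, side by side? The two paths are about the same in the share of its change in bond order that C2-C9 has made, the share of its change in bond order that C4-C7 has made, the charge on C2, the charge on C4, the charge on C9 and the charge on C7, all at the transition state.

And the products? Here the reaction energy in electronic energy between the separate, relaxed molecules of the two sides at ωB97M-V/def2-TZVP//B3LYP-D3(BJ)/def2-SVP in the gas phase on the exo path, -48.1 kcal/mol, and that on the endo path, -48.1 kcal/mol, are about the same.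

You can set one more pair of barriers beside these: the barrier in electronic energy above the separated molecules at B3LYP-D3(BJ)/def2-SVP in the gas phase on the exo path, 13.2 kcal/mol, and that on the endo path, 13.7 kcal/mol, are about the same.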